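Note to self: start with the groups on and next to the reacting atoms, read straight off the drawing: `C/[CH:5]=[C:6](\C(F)F)[O:8][B:9](C)C.C[CH:7]=[O:4]>>C[C@@H:5]([C:6](C(F)F)=[O:8])[C@@H:7](C)[O:4][B:9](C)C`.

As drawn, from left to right, this step is an aldol addition of a boron enolate to an aldehyde over a ring of six in which boron passes from the enolate's oxygen to the aldehyde's.

Left side, the enolate: C5 carries a methyl group and a hydrogen and is double-bonded to C6. C6 carries a difluoromethyl group and O8, and O8 is bonded to B9, which holds two methyl groups. C6 itself has no fluorine; the two fluorines stand on the carbon attached to it. The other molecule on the left is acetaldehyde: C7 carries a methyl group and a hydrogen and is double-bonded to O4.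

Right side, one molecule: a ketone with C6 as its carbonyl carbon and the difluoromethyl group attached there. C5, next to that carbonyl, carries a methyl group, a hydrogen and C7. C7 carries a methyl group, a hydrogen and O4, and O4 is bonded to B9. C5 and C7 are both stereocentres as drawn.

New on the product side are C5-C7 and B9-O4; O8-B9 is gone. C6-O8 rises to a double bond. C5-C6 drops to a single bond, and O4-C7 drops to a single bond.

Each reaction energy is taken between the separate, relaxed molecules of the two sides; both levels are run on one set of geometries, from B3LYP-D3(BJ)/def2-SVP; electronic energies in the gas phase are used throughout.

The reaction energy of this step is -20.0 kcal/mol at B3LYP/def2-SVP, -26.2 kcal/mol at B3LYP-D3(BJ)/def2-SVP; the shift is -6.2 kcal/mol.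

Within the class, over 54 counted steps, the same change of level shifts the reaction energy by -5.6 kcal/mol in the median, by -7.0 kcal/mol to -2.9 kcal/mol in eight of ten; among those counted, this step lies inside that span.

Given a further step of the class, take 5.6 kcal/mol off its reaction energy at B3LYP/def2-SVP to estimate the one at B3LYP-D3(BJ)/def2-SVP, allowing 2.7 kcal/mol (how far the span above reaches from its median); such a margin covers the move from one level to the other and says nothing of the error left at the second.

Worked on this step, -20.0 kcal/mol less 5.6 kcal/mol makes -25.6 kcal/mol; at B3LYP-D3(BJ)/def2-SVP the calculation gives -26.2 kcal/mol, a gap of 0.6 kcal/mol, inside the margin.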